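`CC[C:2](C)=[N+:6]=[N-:9].C[C:4]#[CH:1]`

What does replacing the methyl group on C4 of the alkyne by a hydroxymethyl group do to the barrier and the transition state of its cycloaddition with `CCC(C)=[N+]=[N-]`?

Both reactions share the diazo partner, `CC[C:2](C)=[N+:6]=[N-:9]`, and both share the terminal alkyne carbon C1. In both, C2-C1 forms and N9-C4 forms, C2-N6 drops to a single bond, C1-C4 drops to a double bond, and C2, N6, N9, C4 and C1 end up in one ring of five atoms. For the methyl member the labelled reaction is `CC[C:2](C)=[N+:6]=[N-:9].C[C:4]#[CH:1]>>CC[C@@:2]1(C)[N:6]=[N:9][C:4](C)=[CH:1]1`.

One thing differs: the alkyne `[CH:1]#[C:4]C` of the methyl member becomes `[CH:1]#[C:4]CO` in the hydroxymethyl member. The group in question stands on C4, an atom that gains a bond in the step. Its hydroxyl oxygen sits on the carbon attached to C4, outside the ring. C1, the other alkyne carbon, carries only its hydrogen in both members. How high is the barrier in each member? What do the two new bonds look like at the transition state, what charge sits on C4, and where does each step end?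

For the energies, barriers are counted from the separated molecules; unless something else is named they are given in electronic energy, in the gas phase, at ωB97M-V/def2-TZVP//B3LYP-D3(BJ)/def2-SVP. In the calculation, from the methyl member to the hydroxymethyl member the barrier in electronic energy above the separated molecules at ωB97M-V/def2-TZVP//B3LYP-D3(BJ)/def2-SVP in the gas phase goes down by 4.5 kcal/mol, from 13.4 kcal/mol to 8.9 kcal/mol. Alongside that pair, the barrier in electronic energy above the separated molecules at B3LYP-D3(BJ)/def2-SVP in the gas phase for the hydroxymethyl member, 5.0 kcal/mol, is lower than that for the methyl member, 10.3 kcal/mol.

For the two saddle points, by bond order is meant the Wiberg bond order in the IAO basis, by charge the IAO charge, at B3LYP-D3(BJ)/def2-SVP. On the path from the separated molecules to the ring, the transition state is early in both members.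

The group stands on C4. The next bond to ask about is N9-C4. In the optimised structures, N9-C4 at the transition state of the methyl member, 2.39 Å, is shorter than that bond at the transition state of the hydroxymethyl member, 2.45 Å. Then comes the bond at the other alkyne carbon. The methyl member shows C2-C1 at 2.23 Å at the transition state of the methyl member, and the hydroxymethyl member shows C2-C1 at 2.20 Å at the transition state of the hydroxymethyl member.

What charge sits on C4 itself? The charge on C4 at the transition state of the methyl member, -0.05 e, is more positive than that at the transition state of the hydroxymethyl member, -0.08 e. Among the other reacting atoms, the two members are about the same in the charge on C2, the charge on N9 and the charge on C1, all at the transition state.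

Where does each step end? For the finished ring, the reaction energy in electronic energy between the separate, relaxed molecules of the two sides at ωB97M-V/def2-TZVP//B3LYP-D3(BJ)/def2-SVP in the gas phase for the methyl member, -60.0 kcal/mol, is higher than that for the hydroxymethyl member, -62.3 kcal/mol.

Does the N9-C4 distance at the transition state go along with the barrier here?

In this pair the lower barrier in electronic energy above the separated molecules at ωB97M-V/def2-TZVP//B3LYP-D3(BJ)/def2-SVP in the gas phase goes with the longer N9-C4 distance at the transition state.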